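`CC(C)C[C:5](=[CH2:8])[CH2:9][S:1][C:7]#[N:6]`

Look at what you have on the page, and start with the left side. S1 carries the cyano group, with C7 bonded to it and N6 at the terminal position of that group. The other neighbour of S1 is the methylene carbon C9. C9 is attached to C5, and C5 holds two other groups: a terminal methylene group, C8, joined by a double bond, and a branched four-carbon chain. Now read the right side the same way. N6 stands on C8, C7 sits between N6 and S1, S1 is terminal, and C9 is a methylene end on C5. The step as drawn is this: `CC(C)C[C:5](=[CH2:8])[CH2:9][S:1][C:7]#[N:6]>>CC(C)C[C:5]([CH2:8][N:6]=[C:7]=[S:1])=[CH2:9]`. Take a moment with that drawing.

As drawn, from left to right, this step is a [3,3]-sigmatropic rearrangement of an allylic cyanate or thiocyanate to an isocyanate or isothiocyanate.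

Now compare the two sides, atom by atom. N6-C8 forms. S1-C9 breaks. C5-C8 drops to a single bond, and C9-C5 rises to a double bond. C7-S1 rises to a double bond as well, and N6-C7 is drawn triple on the left and double on the right. Trace S1, C7, N6, C8, C5 and C9 in turn. In the calculation, these reacting atoms form a ring of six atoms at the transition state.

Walk along the path with me from the reactant end, and keep your eye on N6-C8 and S1-C9. You need the ground rules for that. What follows is electronic energy at B3LYP-D3(BJ)/def2-SVP in the gas phase, with each barrier counted from the minimum at the reactant end of the path, wherever nothing else is named. For the bonds, bond orders are Wiberg bond orders in the IAO basis.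

Begin with the pair N6 and C8, and with S1-C9. 26% of the way along the stretch of the path in which the bonds change, the electronic energy at B3LYP-D3(BJ)/def2-SVP in the gas phase lies 15.3 kcal/mol above the minimum at the reactant end of the path; N6-C8 measures 2.48 Å (bond order 0.10), S1-C9 measures 2.31 Å (0.61).

Where does the transition state lie? 48% of the stretch of the path in which the bonds change lies before the transition state.

How high is it? The calculation gives you a barrier of 19.3 kcal/mol in electronic energy above the minimum at the reactant end of the path at B3LYP-D3(BJ)/def2-SVP in the gas phase. Right beside it stands a barrier of 27.6 kcal/mol in electronic energy above the minimum at the reactant end of the path at ωB97M-V/def2-TZVP//B3LYP-D3(BJ)/def2-SVP in the gas phase.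

How far have N6-C8 and S1-C9 moved at that saddle point? At the transition state the two forming and breaking bonds stand, on average, at 49% of their change in bond order; under 40% counts as early and over 60% as late, so it is central; the per cent of the stretch measures something else, the place on the way.

Do the two bonds change together, or one after the other? Along the path N6-C8 lags behind S1-C9. In terms of the stretch, S1-C9 is half changed at 36% of the stretch of the path in which the bonds change, and N6-C8 is half changed at 59% of that stretch. The path runs in one stage.

Now look at N6 and C8 once again, and at S1 and C9. 74% of the way along the stretch of the path in which the bonds change, the electronic energy at B3LYP-D3(BJ)/def2-SVP in the gas phase lies 9.6 kcal/mol above the minimum at the reactant end of the path; N6-C8 measures 1.64 Å (bond order 0.78), S1-C9 measures 2.83 Å (0.08).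

At 74% of that stretch the path is not yet at its end: the energy there lies 20.0 kcal/mol above the minimum at the product end of the path. The step as a whole comes out with a reaction energy of -10.4 kcal/mol in electronic energy between the minima at the two ends of the path at B3LYP-D3(BJ)/def2-SVP in the gas phase. B3LYP-D3(BJ)/def2-SVP puts this step's reaction energy too low: on the same geometries ωB97M-V/def2-TZVP gives -2.7 kcal/mol.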